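`[Pd+:3](<-[OH:4][B-:6]([c:1]1ccc(cc1)F)(O)O)(<-[P:2](C(C)(C)C)(c1ccccc1-c1ccccc1)C(C)(C)C)[c:5]1sc(/C=C2\NC(NC2=O)=O)cc1`

Palladium keeps P2, C5 and O4 on both sides of this step, and boron keeps all its oxygens, O4 among them. You asked which group moves, and the answer starts from the drawing itself: `[Pd+:3](<-[OH:4][B-:6]([c:1]1ccc(cc1)F)(O)O)(<-[P:2](C(C)(C)C)(c1ccccc1-c1ccccc1)C(C)(C)C)[c:5]1sc(/C=C2\NC(NC2=O)=O)cc1>>[Pd:3](<-[P:2](c1ccccc1-c1ccccc1)(C(C)(C)C)C(C)(C)C)([c:1]1ccc(F)cc1)([c:5]1ccc(/C=C2/C(=O)NC(N2)=O)s1)<-[OH:4][B:6](O)O`. The step is a transmetalation from a bound boronate. Look first at what surrounds the metal. The phosphine is biphenylyl di-tert-butylphosphine, bound through P2. The neural network potential OrbMol v2 yielded the structures and energies. At C5 sits a thiophene ring, and the carbon beside its sulfur carries a vinylic link to a hydantoin ring; both rings ride along as spectators. On B6 sit hydroxy groups, O4, and a fluorophenyl ring attached through C1, with the fluorine at the far end of that ring. That fluorophenyl ring is the traveller, and it leaves boron for palladium. Pd3-C1 forms and C1-B6 breaks. The drawing leaves it out, but C1 bridges B6 and Pd3 from the start.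

The drawing leaves the shape open, and we can take it as a few questions. How far has the ring travelled at each point? In the first minimum Pd3-C1 is 2.36 Å, at the transition state 2.12 Å, in the second minimum 2.02 Å. C1-B6 passes from 1.64 Å in the first minimum to 2.02 Å in the transition structure. Does O4 stay on the metal while this goes on? Pd3-O4 moves from 2.11 Å in the first minimum to 2.15 Å at the transition state. What happens on the boron side of that oxygen? In the first minimum B6-O4 is 1.56 Å, at the saddle point 1.48 Å, in the second minimum 1.40 Å. How are the atoms around the metal arranged? At the saddle point the four atoms on Pd3 pair off, C1 across from P2 and O4 across from C5. The angle C5-Pd3-O4 reads 163° in the transition structure, against 167° in the first minimum and 171° in the second minimum. The angle C5-Pd3-C1 moves from 101° through 87° at the transition state to 80°. The potential mimics ωB97M-V/def2-TZVPD.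

What does the passage of the ring cost, and what does it pay back? Gas-phase electronic energy is meant, measured from the starting form. The path from boron to palladium runs over a saddle point 10.1 kcal/mol above the start. The barrier belongs to a single initial conformer. The step ends 10.1 kcal/mol below its start. Seen from the end form, the same saddle stands as a return barrier of 20.2 kcal/mol. Only this step of the coupling was computed, starting from the bound boronate.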